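The trifluoroacetyl member is drawn as `O=C1CC[N+:1](=[CH2:6])[N-:2]1.O=C(C(F)(F)F)[CH:5]=[CH2:3]>>O=C1CC[N:1]2[CH2:6][C@H:5](C(=O)C(F)(F)F)[CH2:3][N:2]12`, and the methyl member as `O=C1CC[N+:1](=[CH2:6])[N-:2]1.C[CH:5]=[CH2:3]>>C[C@@H:5]1[CH2:6][N:1]2CCC(=O)[N:2]2[CH2:3]1`.

The pair shown is made of two reactions of a single class: each time, from left to right as drawn, a 1,3-dipolar cycloaddition of an azomethine imine to an alkene.

Both reactions start from the same azomethine imine, `O=C1CC[N+:1](=[CH2:6])[N-:2]1`. It is a five-membered ring that contains the neighbouring nitrogen atoms N1 and N2, with a ring carbonyl group bonded to N2. N1 carries a positive formal charge and a double bond to the methylene carbon C6, which stands outside the ring, while N2 carries a negative formal charge. The second molecule on each left-hand side is an alkene with a double bond between C5 and the terminal methylene carbon C3: `O=C(C(F)(F)F)[CH:5]=[CH2:3]` in the trifluoroacetyl member and `C[CH:5]=[CH2:3]` in the methyl member. Each right-hand side is one bicyclic molecule, `O=C1CC[N:1]2[CH2:6][C@H:5](C(=O)C(F)(F)F)[CH2:3][N:2]12` in the trifluoroacetyl member and `C[C@@H:5]1[CH2:6][N:1]2CCC(=O)[N:2]2[CH2:3]1` in the methyl member. Its new five-membered ring runs through N1, C6, C5, C3 and N2, and it shares N1 and N2 with the original ring. Two bonds form, C6-C5 and N2-C3. C6-N1 drops to a single bond, C5-C3 drops to a single bond, and both formal charges are gone. The one changed group is the substituent on C5, trifluoroacetyl in one member and methyl in the other. On the left-hand side it sits directly on the alkene carbon C5, next to C3. On the right-hand side it sits directly on the ring carbon C5, between C6 and C3, and N1 and N2 lie further off.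

For both members the reaction energy is taken between the separate, relaxed molecules of the two sides, right-hand side less left-hand side; neither the kind of energy nor the level changes: each number is an electronic reaction energy at B3LYP-D3(BJ)/def2-SVP; the four numbers rest on the structures optimised in the gas phase; a difference of 1.0 kcal/mol or less is too close to call; above that, the lower reaction energy is the more negative or less positive one.

The reaction energies in the gas phase are -41.7 kcal/mol (the trifluoroacetyl member) and -42.2 kcal/mol (the methyl member), 0.5 kcal/mol from each other: no lower member is named.

In a conductor-like polarizable continuum model of acetonitrile the trifluoroacetyl member shows a reaction energy of -34.2 kcal/mol, the methyl member one of -35.9 kcal/mol; the difference comes to 1.7 kcal/mol, and the lower value belongs to the methyl member.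

The methyl member's reaction energy less the trifluoroacetyl member's equals the energy of an exchange on paper, in which the methyl member's reaction runs forwards and the trifluoroacetyl member's backwards.

On going from the gas phase to the conductor-like model of acetonitrile the reaction energy of the trifluoroacetyl member shifts by +7.5 kcal/mol, the one of the methyl member by +6.3 kcal/mol; with its sign, the difference is -0.5 kcal/mol before and -1.7 kcal/mol after the change, 1.2 kcal/mol apart.

The count for this class covers 288 pairs built from 303 reactions: signs aside, the median is 5.5 kcal/mol for a reaction energy's shift and 0.8 kcal/mol for a difference's change, and 1.6 kcal/mol bounds the change in eight pairs out of ten; of 200 pairs with a lower member in the gas phase, that member is still the lower in the conductor-like model of acetonitrile in 165, the other one in 3, and the call is too close in 32; this pair was itself counted for the class.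

Looking ahead to the next pair of this class, the difference in the gas phase serves as the estimate in the conductor-like model of acetonitrile, to within 1.6 kcal/mol eight times out of ten; of the 200 ranked pairs the ranking survives in 165; for a single reaction energy the median shift is 5.5 kcal/mol: at least twice a difference's 0.8 kcal/mol; the accuracy of the continuum model is not what these counts test.

This pair's own difference changes by 1.2 kcal/mol between the two settings, within the rule's 1.6 kcal/mol; no ranking can be given in the gas phase; in the conductor-like model of acetonitrile the methyl member is the lower.

How often such an estimate holds was counted on some computed cases of the class; for further cases it may hold less often.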